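Start with the bonds you have to make and break in `FC(F)[C:4]1=[CH:7]CCC[C@H:3]1[N:6]=[N+:5]=[N-:9]>>FC(F)[C:4]1=[CH:3]CCC[C@@H:7]1[N:9]=[N+:5]=[N-:6]`: N9-C7 forms and N6-C3 breaks. Read the left side with me. The molecule has a six-membered carbon ring. C3 carries the azide through N6, C4 carries the difluoromethyl group, and C4-C7 is the ring double bond as drawn. What about the three nitrogens? N5 is the middle one with the positive formal charge, and N9 is the end with the negative formal charge. Now go to the right side. C4-C7 drops to a single bond and C3-C4 rises to a double bond. N9 is the nitrogen bound to ring carbon there, and N6 has become the end with the negative formal charge. The difluoromethyl group stays on C4 throughout.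

As drawn, from left to right, this step is a [3,3]-sigmatropic shift of an allylic azide (Winstein rearrangement). The two sides of this step are mirror images of one molecule, which a drawing without stereo marks does not show: the step is degenerate.

What is open here? How high is the saddle point between these two sides? From which energy do you count it? What becomes of that number when you change the method or the surroundings?

You need a convention for all of this: unless something else is named, an energy here is an electronic energy at ωB97M-V/def2-TZVP on geometries from B3LYP-D3(BJ)/def2-SVP in the gas phase, and a barrier is counted from the reactant at its lowest located minimum. For this shift the calculation gives a 26.7 kcal/mol barrier in electronic energy above the reactant at its lowest located minimum at ωB97M-V/def2-TZVP//B3LYP-D3(BJ)/def2-SVP in the gas phase.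

Is there another place to count from? Yes, the minimum that the path itself reaches at its reactant end. Counted from there, you get a 26.7 kcal/mol barrier in electronic energy above the minimum at the reactant end of the path at ωB97M-V/def2-TZVP//B3LYP-D3(BJ)/def2-SVP in the gas phase.

Now the method. Keeping the structures of the saddle point and of the minima on both sides as B3LYP-D3(BJ)/def2-SVP gave them, the barrier in electronic energy above the reactant at its lowest located minimum in the gas phase is 24.3 kcal/mol at B3LYP-D3(BJ)/def2-SVP, 23.8 kcal/mol at B3LYP/6-31G(d), 21.3 kcal/mol at B3LYP-D3(BJ)/6-31G(d), 27.5 kcal/mol at M06-2X/def2-TZVP and 26.7 kcal/mol at ωB97M-V/def2-TZVP. What does each change mean against the level that supplied the geometries? Take the comparisons in turn: going from B3LYP-D3(BJ)/def2-SVP to B3LYP/6-31G(d)//B3LYP-D3(BJ)/def2-SVP, in electronic energy in the gas phase, moves the barrier, counted from the reactant at its lowest located minimum, by 0.5 kcal/mol, which counts as about the same. Next, going from B3LYP-D3(BJ)/def2-SVP to B3LYP-D3(BJ)/6-31G(d)//B3LYP-D3(BJ)/def2-SVP, in electronic energy in the gas phase, lowers the barrier, counted from the reactant at its lowest located minimum, by 3.0 kcal/mol. Then, going from B3LYP-D3(BJ)/def2-SVP to M06-2X/def2-TZVP//B3LYP-D3(BJ)/def2-SVP, in electronic energy in the gas phase, raises the barrier, counted from the reactant at its lowest located minimum, by 3.2 kcal/mol.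

And the surroundings? You have four shifts to look at, from two continuum models in two solvents, and you can pair them by solvent. Going from the gas phase to a conductor-like polarizable continuum model of acetonitrile at B3LYP-D3(BJ)/def2-SVP, in electronic energy, lowers the barrier, counted from the reactant at its lowest located minimum, by 1.5 kcal/mol. With the other model of that solvent, going from the gas phase to the SMD (solvation model based on density) continuum model of acetonitrile at B3LYP-D3(BJ)/def2-SVP, in electronic energy, lowers the barrier, counted from the reactant at its lowest located minimum, by 2.1 kcal/mol. Turn to the second solvent: going from the gas phase to a conductor-like polarizable continuum model of toluene at B3LYP-D3(BJ)/def2-SVP, in electronic energy, moves the barrier, counted from the reactant at its lowest located minimum, by 0.8 kcal/mol, which counts as about the same. With its other model, going from the gas phase to the SMD (solvation model based on density) continuum model of toluene at B3LYP-D3(BJ)/def2-SVP, in electronic energy, lowers the barrier, counted from the reactant at its lowest located minimum, by 1.2 kcal/mol.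

Where does the step lead? The path has a 0.0 kcal/mol reaction energy in electronic energy between the minima at the two ends of the path at B3LYP-D3(BJ)/def2-SVP in the gas phase. It also has a 0.0 kcal/mol reaction energy in electronic energy between the minima at the two ends of the path at ωB97M-V/def2-TZVP//B3LYP-D3(BJ)/def2-SVP in the gas phase.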